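Which bonds have to be made and broken in `C[C@H]1C[CH2:7][O:8]1>>C[C@H]1C[C-:7]=[O+:8]1.[H][H]`? The class of this step gathers steps that start from one molecule, drawn from two public data sets and recomputed at one level, in each of which, as here, a hydrogen-hydrogen bond forms, two carbon-hydrogen bonds break and a carbon-oxygen single bond becomes a double bond. For the class it counts which bonds change and which of them share an atom, nothing else in the molecule; no member has more than 8 non-hydrogen atoms.

H7a-H7b has to form, and both of its hydrogens come from one carbon: C7-H7a and C7-H7b break, and C7 is left with no hydrogen. C7-O8 rises to a double bond. The starting molecule, `C[C@H]1C[CH2:7][O:8]1`, is a four-membered ring of three carbons and one oxygen. C7 is one of its two methylene carbons, bonded to the other methylene carbon and to O8, and it carries H7a and H7b. O8 is the ring oxygen, and its second neighbour is the ring carbon that bears one hydrogen and a methyl group, with its stereochemistry drawn. The products are a hydrogen molecule, `[H][H]`, made of H7a and H7b, and the ring compound `C[C@H]1C[C-:7]=[O+:8]1`. In that ring compound C7 bears a formal negative charge, O8 bears a formal positive charge, and O8 has three bonds, counting the double bond to C7. At the saddle point, C7, H7a and H7b form a three-membered ring, and O8 lies outside it.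

Both barriers count from the minimum at the reactant end of the path, at B3LYP-D3(BJ)/def2-SVP in the gas phase, with geometries and harmonic frequencies of that level; in this class one molecule passes through the saddle point. A barrier with zero-point energy is the electronic barrier plus the change in the energy that vibrations retain at absolute zero. This step's barrier: 86.6 kcal/mol in electronic energy, 80.1 kcal/mol with zero-point energy; the correction is -6.5 kcal/mol. 64 steps of the class are counted: their median correction is -6.6 kcal/mol, and four of five run from -7.0 kcal/mol to -6.3 kcal/mol; this step's correction lies inside that range. With 6.6 kcal/mol taken off, the electronic barrier met the barrier with zero-point energy within 0.4 kcal/mol in at least four of five counted steps; the same serves for a further step of the class. Checked on this step itself: 80.0 kcal/mol from the rule, 80.1 kcal/mol from the calculation, a distance of 0.1 kcal/mol, inside the margin.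

How often such an estimate holds was counted on some computed cases of the class; for further cases it may hold less often.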